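What sits on the reacting atoms? In `CC(=O)c1ccc([C@H:7]2[CH:5]=[CH:1][CH2:6][C:2](=O)[O:4]2)cc1` the six-membered ring runs C7, C5, C1, C6, C2, O4. C7 carries one hydrogen and an aryl ring with an acetyl group in the para position, and it is bonded to the ring oxygen O4. C2 is a carbonyl carbon between O4 and the methylene carbon C6, and C1 and C5 share the ring's double bond.

What must change? C6-C2 and C7-O4 break. C6-C1 and C5-C7 rise to double bonds, C1-C5 drops to a single bond, and O4-C2 rises to a double bond. That leaves the diene `C=C/C=C/c1ccc(C(C)=O)cc1` and carbon dioxide, `O=C=O`.

As drawn, from left to right, this step is a retro-hetero-Diels-Alder loss of carbon dioxide from a 3,6-dihydro-2-pyranone to a diene.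

From these structures one would expect the new double bond at C7 to gain conjugation with the aryl ring. The forecaster reasoned that part of this gain would already be felt at the transition state and should lower the barrier somewhat. The forecaster argued that the second carbon-oxygen double bond of carbon dioxide would outweigh the two sigma bonds lost. It expected the step to release a moderate amount of electronic energy.

Before any height can mean anything, its terms have to be fixed. What follows is electronic energy at ωB97M-V/def2-TZVP on geometries from B3LYP-D3(BJ)/def2-SVP in the gas phase wherever nothing else is named, with each barrier counted from the reactant at its lowest located minimum.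

How high is the saddle point, then? The calculation places it at a barrier in electronic energy above the reactant at its lowest located minimum at ωB97M-V/def2-TZVP//B3LYP-D3(BJ)/def2-SVP in the gas phase that comes to 38.7 kcal/mol. As for that height, the blind forecast of 40.0 kcal/mol for the barrier in electronic energy above the reactant at its lowest located minimum at ωB97M-V/def2-TZVP//B3LYP-D3(BJ)/def2-SVP in the gas phase lies 1.3 kcal/mol over the calculated value and counts as a hit.

What separates the two sides? Here the computed figure is a -2.0 kcal/mol reaction energy in electronic energy between the separate, relaxed molecules of the two sides at ωB97M-V/def2-TZVP//B3LYP-D3(BJ)/def2-SVP in the gas phase. The blind forecast of -10.0 kcal/mol for the reaction energy in electronic energy between the separate, relaxed molecules of the two sides at ωB97M-V/def2-TZVP//B3LYP-D3(BJ)/def2-SVP in the gas phase lies 8.0 kcal/mol under the calculated value.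

Is the bare electronic figure the one to quote? Zero-point energy is the vibrational energy that a molecule keeps even in its lowest state. Counting that term brings a barrier in electronic energy with zero-point energy above the reactant at its lowest located minimum at ωB97M-V/def2-TZVP//B3LYP-D3(BJ)/def2-SVP in the gas phase that comes to 36.8 kcal/mol. On the geometry's own level, going from electronic energy to electronic energy with zero-point energy at B3LYP-D3(BJ)/def2-SVP in the gas phase lowers the barrier, counted from the reactant at its lowest located minimum, by 2.0 kcal/mol.

Enthalpy is the next kind to ask about, and for it the calculation has a barrier in enthalpy above the reactant at its lowest located minimum at ωB97M-V/def2-TZVP//B3LYP-D3(BJ)/def2-SVP in the gas phase that comes to 36.8 kcal/mol.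

What does free energy say? The harmonic treatment yields a barrier in free energy (harmonic, 1 atm) above the reactant at its lowest located minimum at ωB97M-V/def2-TZVP//B3LYP-D3(BJ)/def2-SVP in the gas phase that comes to 37.5 kcal/mol. And the low modes? Treated after Grimme, they yield a barrier in free energy (low modes after Grimme, 1 atm) above the reactant at its lowest located minimum at ωB97M-V/def2-TZVP//B3LYP-D3(BJ)/def2-SVP in the gas phase that comes to 36.9 kcal/mol.

The standard state remains open. Its harmonic entry is a barrier in free energy (harmonic, 1 M) above the reactant at its lowest located minimum at ωB97M-V/def2-TZVP//B3LYP-D3(BJ)/def2-SVP in the gas phase that comes to 37.5 kcal/mol, and its entry with the low modes after Grimme is a barrier in free energy (low modes after Grimme, 1 M) above the reactant at its lowest located minimum at ωB97M-V/def2-TZVP//B3LYP-D3(BJ)/def2-SVP in the gas phase that comes to 36.9 kcal/mol.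

Does the answer depend on the method applied to these same geometries? The barrier in electronic energy above the reactant at its lowest located minimum in the gas phase, always with the saddle point and the minima on both sides as optimised at B3LYP-D3(BJ)/def2-SVP, comes to 31.5 kcal/mol at B3LYP-D3(BJ)/def2-SVP, 30.6 kcal/mol at B3LYP/6-31G(d), 37.1 kcal/mol at PBE0-D3(BJ)/def2-SVP, 37.1 kcal/mol at ωB97X-D/def2-TZVP and 38.7 kcal/mol at ωB97M-V/def2-TZVP.

Each of these can be held against the geometry's own level. First, going from B3LYP-D3(BJ)/def2-SVP to B3LYP/6-31G(d)//B3LYP-D3(BJ)/def2-SVP, in electronic energy in the gas phase, moves the barrier, counted from the reactant at its lowest located minimum, by 0.9 kcal/mol, which counts as about the same. Next, going from B3LYP-D3(BJ)/def2-SVP to PBE0-D3(BJ)/def2-SVP//B3LYP-D3(BJ)/def2-SVP, in electronic energy in the gas phase, raises the barrier, counted from the reactant at its lowest located minimum, by 5.6 kcal/mol. Then, going from B3LYP-D3(BJ)/def2-SVP to ωB97X-D/def2-TZVP//B3LYP-D3(BJ)/def2-SVP, in electronic energy in the gas phase, raises the barrier, counted from the reactant at its lowest located minimum, by 5.6 kcal/mol.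

What of a surrounding medium? Going from the gas phase to a conductor-like polarizable continuum model of acetonitrile at B3LYP-D3(BJ)/def2-SVP, in electronic energy, lowers the barrier, counted from the reactant at its lowest located minimum, by 3.9 kcal/mol. A second continuum treatment of that solvent is available: going from the gas phase to the SMD (solvation model based on density) continuum model of acetonitrile at B3LYP-D3(BJ)/def2-SVP, in electronic energy, lowers the barrier, counted from the reactant at its lowest located minimum, by 3.2 kcal/mol. Another solvent remains to be asked about. Going from the gas phase to a conductor-like polarizable continuum model of toluene at B3LYP-D3(BJ)/def2-SVP, in electronic energy, lowers the barrier, counted from the reactant at its lowest located minimum, by 2.0 kcal/mol. Its second treatment completes the account: going from the gas phase to the SMD (solvation model based on density) continuum model of toluene at B3LYP-D3(BJ)/def2-SVP, in electronic energy, lowers the barrier, counted from the reactant at its lowest located minimum, by 1.4 kcal/mol.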